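`O=[c:9]1[o:1][n:3][c:5](-[c:8]2cccc(-c3ccc(F)cc3)c2)[o:7]1`

Let us start with what is on the board. The ring has five atoms: C9, O1, N3, C5 and O7. C9 also carries a carbonyl oxygen and is bonded to O1 and O7. C5 is bonded to N3 and O7, and it carries the aryl ring through C8. That ring bears a para-fluorophenyl group at its meta position. Here is the step as drawn: `O=[c:9]1[o:1][n:3][c:5](-[c:8]2cccc(-c3ccc(F)cc3)c2)[o:7]1>>O=[C:9]=[O:1].Fc1ccc(-c2ccc[c:8]([N:3]=[C:5]=[O:7])c2)cc1`. The step drawn here, read from left to right, is a loss of carbon dioxide from a dioxazolone to an isocyanate (the Lossen type).

We see that C8-N3 forms, while C8-C5, N3-O1 and C9-O7 break. The forecaster reasoned that a weak nitrogen-oxygen bond and a decent bridging aryl group would help the migration. It reasoned that the fluorinated ring was too remote to help or hinder strongly. Breaking three bonds while making one should still demand real reorganization. The forecaster expected a strongly downhill step because the two products would carry strong cumulated double bonds.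

Now we need a footing for the numbers: energies are given in electronic energy at ωB97M-V/def2-TZVP//B3LYP-D3(BJ)/def2-SVP in the gas phase, unless something else is named, and a barrier is counted from the reactant at its lowest located minimum. For the climb to the saddle point, the calculation gives a barrier of 45.0 kcal/mol in electronic energy above the reactant at its lowest located minimum at ωB97M-V/def2-TZVP//B3LYP-D3(BJ)/def2-SVP in the gas phase. The blind forecast of 32.0 kcal/mol for the barrier in electronic energy above the reactant at its lowest located minimum at ωB97M-V/def2-TZVP//B3LYP-D3(BJ)/def2-SVP in the gas phase lies 13.0 kcal/mol under the calculated value.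

We keep the same saddle point and change the kind of energy. Adding the vibrational ground state, we reach a barrier of 41.7 kcal/mol in electronic energy with zero-point energy above the reactant at its lowest located minimum at ωB97M-V/def2-TZVP//B3LYP-D3(BJ)/def2-SVP in the gas phase. Next comes a barrier of 42.5 kcal/mol in enthalpy above the reactant at its lowest located minimum at ωB97M-V/def2-TZVP//B3LYP-D3(BJ)/def2-SVP in the gas phase. The free energy brings us to a barrier of 39.9 kcal/mol in free energy (harmonic, 1 atm) above the reactant at its lowest located minimum at ωB97M-V/def2-TZVP//B3LYP-D3(BJ)/def2-SVP in the gas phase. Treating the low modes separately, we write down a barrier of 40.6 kcal/mol in free energy (low modes after Grimme, 1 atm) above the reactant at its lowest located minimum at ωB97M-V/def2-TZVP//B3LYP-D3(BJ)/def2-SVP in the gas phase.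

The standard state of a dissolved species is the reference concentration at which its free energy is counted, a molar footing in place of a fixed gas pressure. On that footing we have a barrier of 39.9 kcal/mol in free energy (harmonic, 1 M) above the reactant at its lowest located minimum at ωB97M-V/def2-TZVP//B3LYP-D3(BJ)/def2-SVP in the gas phase. With the low modes treated separately again, we have a barrier of 40.6 kcal/mol in free energy (low modes after Grimme, 1 M) above the reactant at its lowest located minimum at ωB97M-V/def2-TZVP//B3LYP-D3(BJ)/def2-SVP in the gas phase.

Now we hold the structures still and change the method. Keeping the structures of the saddle point and of the minima on both sides as B3LYP-D3(BJ)/def2-SVP gave them, the barrier in electronic energy above the reactant at its lowest located minimum in the gas phase is 42.3 kcal/mol at B3LYP-D3(BJ)/def2-SVP, 49.8 kcal/mol at M06-2X/def2-TZVP, 43.1 kcal/mol at ωB97X-D/6-311+G(d,p) and 45.0 kcal/mol at ωB97M-V/def2-TZVP. We take the shifts one at a time. Set against B3LYP-D3(BJ)/def2-SVP, M06-2X/def2-TZVP//B3LYP-D3(BJ)/def2-SVP raises the barrier, counted from the reactant at its lowest located minimum, by 7.5 kcal/mol, both in electronic energy in the gas phase. On the second comparison, set against B3LYP-D3(BJ)/def2-SVP, ωB97X-D/6-311+G(d,p)//B3LYP-D3(BJ)/def2-SVP moves the barrier, counted from the reactant at its lowest located minimum, by 0.9 kcal/mol, which counts as about the same, both in electronic energy in the gas phase.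

Last, we surround the molecule with a continuum. Going from the gas phase to a conductor-like polarizable continuum model of acetonitrile at B3LYP-D3(BJ)/def2-SVP, in electronic energy, moves the barrier, counted from the reactant at its lowest located minimum, by 0.8 kcal/mol, which counts as about the same. We try a second model of that solvent: going from the gas phase to the SMD (solvation model based on density) continuum model of acetonitrile at B3LYP-D3(BJ)/def2-SVP, in electronic energy, moves the barrier, counted from the reactant at its lowest located minimum, by 0.9 kcal/mol, which counts as about the same. Then we turn to the other solvent: going from the gas phase to a conductor-like polarizable continuum model of toluene at B3LYP-D3(BJ)/def2-SVP, in electronic energy, moves the barrier, counted from the reactant at its lowest located minimum, by 0.4 kcal/mol, which counts as about the same. Its second model completes the set: going from the gas phase to the SMD (solvation model based on density) continuum model of toluene at B3LYP-D3(BJ)/def2-SVP, in electronic energy, moves the barrier, counted from the reactant at its lowest located minimum, by 0.4 kcal/mol, which counts as about the same.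

Where does the step lead? The geometry's own method gives a -45.8 kcal/mol reaction energy in electronic energy between the minima at the two ends of the path at B3LYP-D3(BJ)/def2-SVP in the gas phase. The path ends with a -40.8 kcal/mol reaction energy in electronic energy between the minima at the two ends of the path at ωB97M-V/def2-TZVP//B3LYP-D3(BJ)/def2-SVP in the gas phase. Parting the products gives a -38.0 kcal/mol reaction energy in electronic energy between the separate, relaxed molecules of the two sides at ωB97M-V/def2-TZVP//B3LYP-D3(BJ)/def2-SVP in the gas phase. The blind forecast of -56.0 kcal/mol for the reaction energy in electronic energy between the separate, relaxed molecules of the two sides at ωB97M-V/def2-TZVP//B3LYP-D3(BJ)/def2-SVP in the gas phase lies 18.0 kcal/mol under the calculated value.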